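Let us start at the fork, and you will see at once how little separates its two branches. The starting structures are the same on both: the diene `[CH2:2]=[CH:9][CH:4]=[CH2:1]` and the alkene `N#C/[CH:5]=[CH:8]/Cl`, which carries a cyano group on C5 and a chlorine on C8. Written out, the exo branch is `[CH2:2]=[CH:9][CH:4]=[CH2:1].N#C/[CH:5]=[CH:8]/Cl>>N#C[C@H:5]1[CH2:2][CH:9]=[CH:4][CH2:1][C@@H:8]1Cl`. What has to happen? Two bonds form, C2-C5 and C1-C8, and they tie the two methylene ends of the diene to the two alkene carbons. C2-C9 and C4-C1 each drop to a single bond, C5-C8 drops to a single bond as well, and C9-C4 rises to a double bond. The product is a cyclohexene ring with the cyano group and the chlorine on neighbouring carbons.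

Now the other branch. Does it make different bonds? It makes exactly the same list of changes. The two branches go by the names exo and endo, after the shape of the transition state, in which the reacting atoms form a ring of six atoms either way. The exo path ends at `N#C[C@H:5]1[CH2:2][CH:9]=[CH:4][CH2:1][C@@H:8]1Cl`, the endo path at `N#C[C@@H:5]1[CH2:2][CH:9]=[CH:4][CH2:1][C@H:8]1Cl`; compare the stereo marks at C5 and C8 and you will see that these are mirror images, but the hand drawn is arbitrary, since each path gives both enantiomers.

That leaves you with questions for the calculation. How long are the two forming bonds at each saddle point? Are they equal within one path? How high is each barrier from the common zero?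

Take the exo path and look at its geometry. In the optimised structure, C1-C8 at the exo transition state, 2.14 Å, is shorter than C2-C5, 2.40 Å. Turn to the endo path and ask the same thing: there, C2-C5 at the endo transition state, 2.31 Å, is longer than C1-C8, 2.21 Å.

Where along the way do these saddle points sit? A word on terms comes with that question: by bond order is meant the Wiberg bond order in the IAO basis, by charge the IAO charge, at B3LYP-D3(BJ)/def2-SVP. On the position itself, the transition state is early in both paths.

Now you need energies, and with them a convention: barriers are counted from the separated molecules; unless something else is named they are given in electronic energy, in the gas phase, at ωB97M-V/def2-TZVP//B3LYP-D3(BJ)/def2-SVP. How high are the two barriers? Side by side, the barrier in electronic energy above the separated molecules at ωB97M-V/def2-TZVP//B3LYP-D3(BJ)/def2-SVP in the gas phase on the endo path, 20.2 kcal/mol, and that on the exo path, 20.0 kcal/mol, are about the same. As for the gap, the barrier in electronic energy above the separated molecules at ωB97M-V/def2-TZVP//B3LYP-D3(BJ)/def2-SVP in the gas phase of the exo path and that of the endo path lie 0.2 kcal/mol apart, which counts as about the same. The verdict of the calculation is that the exo path and the endo path lie too close to name a winner.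

What do the two product sides give back? Here the reaction energy in electronic energy between the separate, relaxed molecules of the two sides at ωB97M-V/def2-TZVP//B3LYP-D3(BJ)/def2-SVP in the gas phase on the endo path, -49.5 kcal/mol, and that on the exo path, -49.5 kcal/mol, are about the same.

Then what does set the two transition states apart? Go through it one question at a time. Begin with the bond at the carbon that bears the cyano group: C2-C5 at the exo transition state, 2.40 Å, is longer than that bond at the endo transition state, 2.31 Å. Next the bond at the carbon that bears the chlorine: C1-C8 at the endo transition state, 2.21 Å, is longer than that bond at the exo transition state, 2.14 Å. And the charges on the four atoms that join up? On that count, the two paths are about the same in the charge on C2, the charge on C1, the charge on C5 and the charge on C8, all at the transition state.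

One thing remains for you to look at, namely the barriers at the level of the geometries themselves. There the barrier in electronic energy above the separated molecules at B3LYP-D3(BJ)/def2-SVP in the gas phase on the endo path, 14.2 kcal/mol, and that on the exo path, 14.1 kcal/mol, are about the same.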